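`CC[C:5]#[N+:9][N-:1]C.CO[C:2]#[CH:8]>>CC[c:5]1[n:9][n:1](C)[cH:8][c:2]1OC`

`C[N-:1][N+:9]#[C:5]C(F)(F)F.CO[C:2]#[CH:8]>>CO[c:2]1[c:5](C(F)(F)F)[n:9][n:1](C)[cH:8]1`

The two reactions shown share their class: either one, taken from left to right as drawn, is a 1,3-dipolar cycloaddition of a nitrile imine to an alkyne.

One change separates the two drawings: the group on C5 is ethyl in the ethyl member and trifluoromethyl in the trifluoromethyl member. The rest of the account goes for both. The left-hand side is two separate molecules. One is the nitrile imine: C5 triple-bonded to N9, N9 with the formal positive charge and bonded to N1, N1 with the formal negative charge and a methyl group. The other is the alkyne: C2 triple-bonded to C8, a methoxy group on C2, a hydrogen on C8. The right-hand side is one neutral molecule, a five-membered ring of C5, N9, N1, C8 and C2, with no formal charges. It has two new bonds, C5-C2 and N1-C8. No bond breaks. C5-N9 and C2-C8 are triple on the left-hand side and double in the ring, drawn with alternating bonds, on the right-hand side. The changed group sits directly on an atom whose bonds change, on each side. On the left-hand side, that atom is the end carbon of the nitrile imine. On the right-hand side, it is a ring carbon holding the new bond to C2, the carbon with the methoxy group.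

Lower means further towards the negative; at 1.0 kcal/mol or less apart, two reaction energies are too close to call; the four reaction energies are electronic energies, computed for the gas phase; reactants and products keep the structures optimised at B3LYP-D3(BJ)/def2-SVP, at whichever level their energy is computed; for both members the reaction energy is taken between the separate, relaxed molecules of the two sides, right-hand side less left-hand side.

The ethyl member's reaction energy at B3LYP-D3(BJ)/def2-SVP amounts to -115.5 kcal/mol, the trifluoromethyl member's to -119.6 kcal/mol; the difference comes to 4.1 kcal/mol, and the lower value belongs to the trifluoromethyl member.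

At ωB97M-V/def2-TZVP, -117.0 kcal/mol is computed as the reaction energy of the ethyl member, -120.8 kcal/mol as that of the trifluoromethyl member, so that the trifluoromethyl member lies 3.8 kcal/mol lower.

Subtracting the ethyl member's reaction energy from the trifluoromethyl member's gives the energy of a formal exchange: the trifluoromethyl member's reaction forwards, the ethyl member's backwards.

The ethyl member's reaction energy shifts by -1.5 kcal/mol between B3LYP-D3(BJ)/def2-SVP and ωB97M-V/def2-TZVP; the trifluoromethyl member's shifts by -1.2 kcal/mol: the difference goes from -4.1 kcal/mol to -3.8 kcal/mol, a change of 0.3 kcal/mol.

Within the class (114 counted pairs from 136 reactions), a reaction energy shifts by 2.5 kcal/mol in the median, a difference by 0.4 kcal/mol (sizes only); eight in ten differences change by 1.1 kcal/mol at most; for the 87 pairs that can be ranked at B3LYP-D3(BJ)/def2-SVP, the ranking at ωB97M-V/def2-TZVP is the same in 83, reversed in none and too close to call in 4; this pair is part of that count.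

If the pair is a new one of this class, estimate the difference at ωB97M-V/def2-TZVP by the one at B3LYP-D3(BJ)/def2-SVP; eight times out of ten the two lie within 1.1 kcal/mol; the ranking is kept in 83 of 87 ranked pairs; single reaction energies are shifted at least twice as much, 2.5 kcal/mol against 0.4 kcal/mol in the median; what is measured is the change of level, not the error of either level.

Carried over unchanged, this pair's difference would be off by 0.3 kcal/mol, within the 1.1 kcal/mol allowed; the ranking is the same both times: the trifluoromethyl member lies lower at B3LYP-D3(BJ)/def2-SVP and at ωB97M-V/def2-TZVP.

How often such an estimate holds was counted on some computed cases of the class; for further cases it may hold less often.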